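`C/[C:5](c1ccc(Br)cc1)=[S+:7]\[O-:4].C[C:3]#[C:1]Br`

Notes to self. The ring to keep in view has five atoms: C5, S7 and O4 from one partner, C1 and C3 from the other.

The step as drawn: `C/[C:5](c1ccc(Br)cc1)=[S+:7]\[O-:4].C[C:3]#[C:1]Br>>C[C@:5]1(c2ccc(Br)cc2)[S:7][O:4][C:1](Br)=[C:3]1C`. The step drawn here, read from left to right, is a 1,3-dipolar cycloaddition of a sulfine (a thiocarbonyl oxide) to an alkyne.

Left side, atom by atom. In `C/[C:5](=[S+:7]\[O-:4])c1ccc(Br)cc1`, C5 carries a methyl group and a bromophenyl ring and is double-bonded to S7. S7 bears the formal positive charge and is joined to O4, which bears the formal negative charge. That gives a chain of three atoms, with carbon at one end and oxygen at the other. In `C[C:3]#[C:1]Br`, a triple bond joins C3 and C1; C3 carries a methyl group and C1 carries a bromine.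

Right side, `C[C:3]1=[C:1](Br)[O:4][S:7][C@:5]1(C)c1ccc(Br)cc1`. C5 now has four single bonds, to its methyl group, to the aryl ring, to S7 and to C3, and it is drawn as a stereocentre. O4 is joined to S7 and to C1. C1 keeps its bromine, C3 keeps its methyl group, and the two are drawn with a double bond between them. The formal charges are gone. Two bonds form, C5-C3 and O4-C1, and that closes the ring. C5-S7 drops to a single bond.

Two conventions for the path. What follows is electronic energy at B3LYP-D3(BJ)/def2-SVP in the gas phase wherever nothing else is named, with each barrier counted from the complex of the two partners. Also, the bond orders are of Wiberg's kind, in the IAO basis. The path runs in one stage.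

The pairs to watch are C5 with C3 and O4 with C1. 3% into the stretch of the path in which the bonds change, the electronic energy at B3LYP-D3(BJ)/def2-SVP in the gas phase stands at 13.9 kcal/mol above the complex of the two partners; C5-C3 is 2.69 Å long (bond order 0.05), O4-C1 is 2.50 Å long (0.06).

Where does the transition state lie? The transition state lies at 37% of the stretch of the path in which the bonds change.

How far have the bond changes come there? Judged by how far the bond changes have come at the transition state, 28% on average (under 40% early, over 60% late), the transition state is early; the per cent of the stretch says where it lies on the way, which is another measure.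

How high does that saddle point stand? The calculation gives a barrier of 22.1 kcal/mol in electronic energy above the complex of the two partners at B3LYP-D3(BJ)/def2-SVP in the gas phase. Beside it stands a barrier of 30.0 kcal/mol in electronic energy above the complex of the two partners at ωB97M-V/def2-TZVP//B3LYP-D3(BJ)/def2-SVP in the gas phase.

Back to C5, C3, O4 and C1 at the saddle point: 37% into the stretch of the path in which the bonds change, the electronic energy at B3LYP-D3(BJ)/def2-SVP in the gas phase stands at 22.1 kcal/mol above the complex of the two partners; C5-C3 is 2.33 Å long (bond order 0.28), O4-C1 is 2.10 Å long (0.30).

The point at 37% of that stretch is not the path's end: its energy stands 72.3 kcal/mol above the minimum at the product end of the path. Over the path as a whole there is a reaction energy in electronic energy between the minima at the two ends of the path at B3LYP-D3(BJ)/def2-SVP in the gas phase that comes to -50.2 kcal/mol. The def2-SVP basis is too small for the bonds of oxidised sulfur. With the geometries unchanged, a better level, ωB97M-V/def2-TZVP, gives this step a reaction energy of -44.2 kcal/mol.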